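`COc1ccc([C:4]#[N+:7][CH2-:9])cc1.C[CH:5]=[CH2:3]`

Reading the groups off the drawing, starting with the dipole: C4 carries an aryl ring, a benzene ring with a methoxy group at the para position. At the other end of the chain sits C9, a bare methylene end with two hydrogens and a formal negative charge. N7 stands between them, has no substituent of its own and carries the formal positive charge. The three-atom chain runs C4, N7, C9, and the aryl ring on C4 is its only group. This molecule is the nitrile ylide `[CH2-][N+]#Cc1ccc(OC)cc1`, with labels `COc1ccc([C:4]#[N+:7][CH2-:9])cc1`.

The partner is propene, `C=CC`, with labels `C[CH:5]=[CH2:3]`. Its double bond joins C5 and C3. C5 is the substituted carbon, with one hydrogen and the methyl group. C3 is the unsubstituted methylene end, with two hydrogens.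

The whole step, labelled, is `COc1ccc([C:4]#[N+:7][CH2-:9])cc1.C[CH:5]=[CH2:3]>>COc1ccc([C:4]2=[N:7][CH2:9][CH2:3][C@@H:5]2C)cc1`.

What happens at the atoms: the new bond C4-C5 joins the aryl-bearing carbon to the methyl-bearing carbon, the new bond C9-C3 joins the two methylene ends, and C5-C3 drops to a single bond. Every atom of both molecules ends up in the product.

The product is `COc1ccc(C2=NCC[C@@H]2C)cc1`, with labels `COc1ccc([C:4]2=[N:7][CH2:9][CH2:3][C@@H:5]2C)cc1`. Its ring has five members, four carbons and one nitrogen. Going round it: C4, N7, C9, C3, C5, and back to C4. The formal charges of the ylide are gone, and N7 is now an imine nitrogen, double bonded to C4. The aryl ring stays on C4, its methoxy group still para. The methyl group stays on C5, which is now a stereocentre, drawn as one definite configuration. C9 and C3 are the two ring methylenes, side by side, and the aryl and methyl groups end up on neighbouring ring carbons.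

A card of this reaction's class is counted over 36 reactions that we have computed ourselves, each with a path that joins its two ends; each is, as drawn, a 1,3-dipolar cycloaddition of a nitrile ylide to an alkene; all of them are computed here along the path that bonds the substituted carbon of the alkene to the nitrile carbon of the dipole, and pair a nitrile ylide with a 1,1-disubstituted alkene or a monosubstituted alkene. A barrier counts from the separated molecules; all energies are electronic, at ωB97M-V/def2-TZVP//B3LYP-D3(BJ)/def2-SVP in the gas phase. The card's median barrier is 4.7 kcal/mol, and eight of ten of its barriers lie between 0.2 kcal/mol and 10.2 kcal/mol. As an estimate for a member left out, the median of the others has a mean absolute error of 3.7 kcal/mol; for 22% of the members it lies within two kcal/mol. For this reaction the estimate, the median of the other members, is 4.6 kcal/mol. The barrier from the calculation itself is 7.2 kcal/mol. Against the card's middle eight tenths this barrier lies inside the span. The estimate missed by 2.6 kcal/mol, too low; that is smaller than the card's mean error of 3.7 kcal/mol. At the saddle point, C4-C5 measures 2.39 Å to 2.56 Å in eight of ten of the card's reactions, 2.48 Å by the card's estimate and 2.43 Å in the calculation; C9-C3 measures 2.36 Å to 2.51 Å in eight of ten of the card's reactions, 2.44 Å by the card's estimate and 2.48 Å in the calculation. Judged by how far the bond changes have come, the transition state is early.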